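How high is the barrier of this rearrangement, and how far does that number differ from one setting to another?

Let us start with the groups around the reacting atoms in the reaction as drawn: `c1ccc(O[C:9]([O:3][CH2:1][CH:6]=[CH2:5])=[CH2:4])cc1>>c1ccc(O[C:9](=[O:3])[CH2:4][CH2:5][CH:6]=[CH2:1])cc1`. On the left, C9 carries three groups: a phenoxy group, the oxygen O3, and the methylene carbon C4, which is double-bonded to it. O3 in turn bears an allyl group. Within that group, C1 is the methylene bonded to O3, C6 is the inner alkene carbon, and C5 is the terminal methylene. Now trace the atoms from one end to the other: C4, C9, O3, C1, C6, C5. That gives a chain of six atoms with a double bond at each end, C4-C9 and C6-C5, and the single bond O3-C1 at its centre. The two terminal methylenes, C4 and C5, are the atoms that meet.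

Now read the right side. C9 still holds the phenoxy group, and it has a double bond to O3, which makes it the carbon of an ester group. C4 is bonded to C5, C5 to C6, and C6 carries a double bond to C1, now the terminal methylene.

So the bookkeeping is short. C4-C5 forms and O3-C1 breaks. C9-O3 rises to a double bond and C4-C9 drops to a single bond. C1-C6 rises to a double bond and C6-C5 drops to a single bond. All of this belongs to the same step, and the allyl group ends up on carbon where it began on oxygen, attached through its other end. At the saddle point the six reacting atoms form a ring, and that ring has a chair shape.

Energies are electronic, at B3LYP-D3(BJ)/def2-SVP; the barrier is counted from the minimum at the reactant end of the path; each number in a solvent rests on single points at the gas-phase geometries and is set against the gas phase; 0.5 kcal/mol or less counts as about the same. The saddle point in question is that chair, with C4-C5 forming and O3-C1 breaking. The calculation gives a barrier of 18.4 kcal/mol in the gas phase. In acetonitrile the conductor-like model lowers the barrier by 0.6 kcal/mol and SMD lowers it by 0.7 kcal/mol. In toluene the conductor-like model lowers the barrier by 0.3 kcal/mol and SMD lowers it by 0.5 kcal/mol: both count as about the same as in the gas phase. Acetonitrile and toluene leave the barrier about where the other does, 0.3 kcal/mol apart, both in the conductor-like model. The phenyl ring stands outside the six reacting atoms. The charges are IAO charges. The labelled atoms are C4, C9, O3, C1, C6 and C5 as drawn, the chain from the methylene on C9 to the end of the allyl group, and at them C4-C5 forms, O3-C1 breaks, C9-O3 and C1-C6 rise to double bonds, and C4-C9 and C6-C5 drop to single bonds. At the transition state the labelled atoms bear 0.13 e more charge, signs aside, than at the reactant end of the path. In every 100 steps computed alike whose labelled atoms bear over 0.10 e more charge, signs aside, at the transition state, acetonitrile in the conductor-like model lowers the barrier in 64, raises it in 16 and leaves it about the same in 20: this step belongs to the 64 with the lower barrier; in SMD acetonitrile lowers this step's barrier.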